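What can be read off before any energy is asked for? The step as drawn is `N#Cc1ccc([N:4]=[N+:7]=[N-:6])cc1.CO[CH:3]=[CH2:9]>>CO[C@@H:3]1[N:6]=[N:7][N:4](c2ccc(C#N)cc2)[CH2:9]1`. In the azide, N4 carries the aryl ring with a cyano group in the para position, N7 stands in the middle of the chain, and N6 is the terminal nitrogen. In the alkene, C3 carries the methoxy group and one hydrogen, and C9 is the methylene end.

The step drawn here, read from left to right, is a 1,3-dipolar cycloaddition of an azide to an alkene.

Which bonds have to change? Two bonds form, N4-C9 and N6-C3. As drawn, C9-C3 drops to a single bond, N4-N7 drops to a single bond, and a double bond remains between N6 and N7. The drawn product has a ring of five atoms: C3, N6, N7, N4 and C9.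

At the saddle point, the reacting atoms form a ring of five atoms. That saddle point and the minima on both sides were optimised at B3LYP-D3(BJ)/def2-SVP, and every other level here is a single point on those geometries. A barrier is always a barrier at some level. How far does the number depend on the level chosen? And does the reaction energy depend on it to the same degree?

For all that comes, unless the sentence names something else, read every energy as electronic energy at B3LYP-D3(BJ)/def2-SVP in the gas phase and every barrier as measured from the separated molecules. Begin with the level that changes the basis set alone. Set against B3LYP-D3(BJ)/def2-SVP, B3LYP-D3(BJ)/6-31G(d)//B3LYP-D3(BJ)/def2-SVP lowers the barrier, counted from the separated molecules, by 2.0 kcal/mol; both barriers are in electronic energy in the gas phase. The remaining level changes both functional and basis set. Set against B3LYP-D3(BJ)/def2-SVP, ωB97X-D/def2-TZVP//B3LYP-D3(BJ)/def2-SVP raises the barrier, counted from the separated molecules, by 8.2 kcal/mol; both barriers are in electronic energy in the gas phase.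

A shift is a difference, and a sceptic also wants the heights themselves. What does the step cost where the geometry was found? The calculation has a 16.6 kcal/mol barrier above the separated molecules, in electronic energy at B3LYP-D3(BJ)/def2-SVP in the gas phase. The single point with the changed basis set shows a 14.6 kcal/mol barrier above the separated molecules, in electronic energy at B3LYP-D3(BJ)/6-31G(d)//B3LYP-D3(BJ)/def2-SVP in the gas phase. The remaining single point shows a 24.8 kcal/mol barrier above the separated molecules, in electronic energy at ωB97X-D/def2-TZVP//B3LYP-D3(BJ)/def2-SVP in the gas phase.

Now the two ends of the path, product against reactants. What separates them at each level? The optimised structures yield a reaction energy that comes to -27.0 kcal/mol between the separate, relaxed molecules of the two sides, in electronic energy at B3LYP-D3(BJ)/def2-SVP in the gas phase. With the changed basis set comes a reaction energy that comes to -29.1 kcal/mol between the separate, relaxed molecules of the two sides, in electronic energy at B3LYP-D3(BJ)/6-31G(d)//B3LYP-D3(BJ)/def2-SVP in the gas phase. The remaining single point brings a reaction energy that comes to -27.4 kcal/mol between the separate, relaxed molecules of the two sides, in electronic energy at ωB97X-D/def2-TZVP//B3LYP-D3(BJ)/def2-SVP in the gas phase.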